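How high is the barrier of this step, when one saddle point can be quoted as so many different numbers?

Start with the groups around the reacting atoms in `COc1cccc([CH2:8][CH2:9][S@@:2](C)=[O:6])c1>>COc1cccc([CH:8]=[CH2:9])c1.C[S:2][OH:6]`. C8 carries H8 and a ring with a methoxy group on it. Its neighbour C9 carries S2, and S2 holds a methyl group and O6. As drawn, the H8-C8 bond breaks, the C9-S2 bond breaks and the H8-O6 bond forms.

As drawn, from left to right, this step is a sulfoxide syn elimination.

The forecaster reasoned that the ring on C8 would ease the climb. It reasoned that O6 would act as a fair internal base on a weak carbon-sulfur bond. The forecaster expected the reaction to be uphill on electronic terms. It thought that conjugation of the new double bond with the ring would offset part of the cost.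

Now for numbers, and a convention comes with them: energies are given in electronic energy at ωB97M-V/def2-TZVP//B3LYP-D3(BJ)/def2-SVP in the gas phase, unless something else is named, and a barrier is counted from the reactant at its lowest located minimum. The answer to your question begins with a barrier in electronic energy above the reactant at its lowest located minimum at ωB97M-V/def2-TZVP//B3LYP-D3(BJ)/def2-SVP in the gas phase that comes to 35.7 kcal/mol. As to that climb, the blind forecast of 28.0 kcal/mol for the barrier in electronic energy above the reactant at its lowest located minimum at ωB97M-V/def2-TZVP//B3LYP-D3(BJ)/def2-SVP in the gas phase came out 7.7 kcal/mol too low.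

That is only the bare electronic figure, so let us go through the other kinds of energy. Zero-point energy comes in first, giving a barrier in electronic energy with zero-point energy above the reactant at its lowest located minimum at ωB97M-V/def2-TZVP//B3LYP-D3(BJ)/def2-SVP in the gas phase that comes to 31.5 kcal/mol. Enthalpy is the next kind, with a barrier in enthalpy above the reactant at its lowest located minimum at ωB97M-V/def2-TZVP//B3LYP-D3(BJ)/def2-SVP in the gas phase that comes to 31.6 kcal/mol. Next comes a barrier in free energy (harmonic, 1 atm) above the reactant at its lowest located minimum at ωB97M-V/def2-TZVP//B3LYP-D3(BJ)/def2-SVP in the gas phase that comes to 31.1 kcal/mol. Changing the standard state gives a barrier in free energy (harmonic, 1 M) above the reactant at its lowest located minimum at ωB97M-V/def2-TZVP//B3LYP-D3(BJ)/def2-SVP in the gas phase that comes to 31.1 kcal/mol.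

The treatment of low modes after Grimme gives each vibration an entropy between that of a harmonic oscillator and that of a free rotor, closer to the rotor the softer the vibration, while zero-point energy and enthalpy stay harmonic. With this treatment we reach a barrier in free energy (low modes after Grimme, 1 atm) above the reactant at its lowest located minimum at ωB97M-V/def2-TZVP//B3LYP-D3(BJ)/def2-SVP in the gas phase that comes to 31.3 kcal/mol. At the other standard state, the same treatment gives a barrier in free energy (low modes after Grimme, 1 M) above the reactant at its lowest located minimum at ωB97M-V/def2-TZVP//B3LYP-D3(BJ)/def2-SVP in the gas phase that comes to 31.3 kcal/mol.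

You can also ask where the count starts. The minimum at the reactant end of the path is a starting point of its own, and from there the calculation shows a barrier in electronic energy above the minimum at the reactant end of the path at ωB97M-V/def2-TZVP//B3LYP-D3(BJ)/def2-SVP in the gas phase that comes to 34.1 kcal/mol.

Last, where does the step lead? The path ends with a 10.7 kcal/mol reaction energy in electronic energy between the minima at the two ends of the path at ωB97M-V/def2-TZVP//B3LYP-D3(BJ)/def2-SVP in the gas phase. The geometry level shows a 0.7 kcal/mol reaction energy in electronic energy between the minima at the two ends of the path at B3LYP-D3(BJ)/def2-SVP in the gas phase. The full step carries a 19.1 kcal/mol reaction energy in electronic energy between the separate, relaxed molecules of the two sides at ωB97M-V/def2-TZVP//B3LYP-D3(BJ)/def2-SVP in the gas phase. The blind forecast of 14.0 kcal/mol for the reaction energy in electronic energy between the separate, relaxed molecules of the two sides at ωB97M-V/def2-TZVP//B3LYP-D3(BJ)/def2-SVP in the gas phase came out 5.1 kcal/mol too low.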